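The diene `COC/[CH:6]=[CH:3]/[CH:9]=[CH2:1]` carries a methoxymethyl group on C6, and its other terminus, C1, is a methylene end. The alkene `O=[N+]([O-])[CH:5]=[CH2:2]` carries a nitro group on C5, and its other carbon, C2, is a methylene end. That much needs no calculation, and the drawing alone can take a careful reader some way on. Each terminus of the diene has to bond to one carbon of the alkene, and only two pairings exist. In the ortho pairing, C1-C2 and C6-C5 form, and the two carbons that bear groups, C5 and C6, become neighbours in the ring. In the meta pairing, C1-C5 and C6-C2 form, and C2 stands between C5 and C6. Either way a ring of six atoms closes, C9-C3 rises to a double bond, and C1-C9, C3-C6 and C2-C5 drop to single bonds.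

Each pairing also goes by two names, exo and endo, and the two products of a pairing differ as drawn at C6. There are four paths, then, with four products: exo ortho gives `COC[C@@H]1C=CCC[C@H]1[N+](=O)[O-]`, endo ortho `COC[C@H]1C=CCC[C@H]1[N+](=O)[O-]`, exo meta `COC[C@@H]1C=CC[C@@H]([N+](=O)[O-])C1` and endo meta `COC[C@H]1C=CC[C@@H]([N+](=O)[O-])C1`. The drawing stops there, and three things stay open. Does one pairing stand apart from the other in its barrier? Inside a pairing, do the names exo and endo count for anything? And do the two new bonds of a path grow at one pace, or does one run ahead of the other?

Answers need the transition states, where the reacting atoms form a ring of six atoms on each path. One definition has to be fixed before anyone speaks of progress: by bond order is meant the Wiberg bond order in the IAO basis, at B3LYP-D3(BJ)/def2-SVP.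

Take the exo ortho path, and ask how long the two new bonds are. C1-C2 at the transition state of the exo ortho path, 2.08 Å, is shorter than C6-C5, 2.54 Å. How far have they come as a pair? On average the two forming bonds stand at 32% of their change in bond order at the transition state of the exo ortho path. Does the endo name change that picture? C6-C5 at the transition state of the endo ortho path, 2.46 Å, is longer than C1-C2, 2.13 Å, and on average the two forming bonds stand at 31% of their change in bond order at the transition state of the endo ortho path.

The meta pairing joins other atoms, and its distances have to be read afresh. C1-C5 at the transition state of the exo meta path, 2.43 Å, is longer than C6-C2, 2.12 Å, and on average the two forming bonds stand at 33% of their change in bond order at the transition state of the exo meta path. The same two questions go to the remaining path. C1-C5 at the transition state of the endo meta path, 2.38 Å, is longer than C6-C2, 2.15 Å, and on average the two forming bonds stand at 33% of their change in bond order at the transition state of the endo meta path.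

Distances and progress are geometry; the height of each saddle point is a separate matter. How high does each one stand above the same two starting molecules? Energies are given in electronic energy at ωB97M-V/def2-TZVP//B3LYP-D3(BJ)/def2-SVP in the gas phase, unless something else is named, and a barrier is counted from the separated molecules. In rising order of the barrier in electronic energy above the separated molecules at ωB97M-V/def2-TZVP//B3LYP-D3(BJ)/def2-SVP in the gas phase: the endo ortho path, 11.9 kcal/mol, and the exo ortho path, 12.5 kcal/mol, about the same; the endo meta path, 14.0 kcal/mol, and the exo meta path, 14.3 kcal/mol, about the same.

Now the pairs, one at a time, beginning with the two ortho paths. The barrier in electronic energy above the separated molecules at ωB97M-V/def2-TZVP//B3LYP-D3(BJ)/def2-SVP in the gas phase of the endo ortho path and that of the exo ortho path lie 0.6 kcal/mol apart, which counts as about the same. Between these two, the endo ortho path and the exo ortho path lie too close to name a winner. Across the pairings, the comparison can run along the same name. The barrier in electronic energy above the separated molecules at ωB97M-V/def2-TZVP//B3LYP-D3(BJ)/def2-SVP in the gas phase of the endo ortho path lies 2.1 kcal/mol below that of the endo meta path. Set beside the exo meta path, the barrier in electronic energy above the separated molecules at ωB97M-V/def2-TZVP//B3LYP-D3(BJ)/def2-SVP in the gas phase of the endo ortho path lies 2.4 kcal/mol below that of the exo meta path. The four paths span a range of 2.4 kcal/mol between the lowest and the highest value of the barrier in electronic energy above the separated molecules at ωB97M-V/def2-TZVP//B3LYP-D3(BJ)/def2-SVP in the gas phase in the series.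

What tells the transition states apart, beyond the barrier? Which new bond has come further on the ortho paths? At the transition state of the exo ortho path, C1-C2 is further along than C6-C5, and at the transition state of the endo ortho path, C1-C2 is further along than C6-C5. How evenly do the two bonds form across the four? In rising order of the synchronicity at the transition state: the exo ortho path, 0.64; the endo ortho path, 0.70; the exo meta path, 0.77, and the endo meta path, 0.80, about the same. And where on the way from the starting molecules to the product do the saddle points stand? The transition state is early in all four paths.

One thing remains to be checked: what lies beyond the saddle points? At the product side, the calculation reaches a reaction energy on the exo ortho path of -51.2 kcal/mol in electronic energy between the separate, relaxed molecules of the two sides at ωB97M-V/def2-TZVP//B3LYP-D3(BJ)/def2-SVP in the gas phase. Next comes a reaction energy on the endo ortho path of -50.4 kcal/mol in electronic energy between the separate, relaxed molecules of the two sides at ωB97M-V/def2-TZVP//B3LYP-D3(BJ)/def2-SVP in the gas phase. Then there is a reaction energy on the exo meta path of -51.3 kcal/mol in electronic energy between the separate, relaxed molecules of the two sides at ωB97M-V/def2-TZVP//B3LYP-D3(BJ)/def2-SVP in the gas phase. The remaining product gives a reaction energy on the endo meta path of -50.1 kcal/mol in electronic energy between the separate, relaxed molecules of the two sides at ωB97M-V/def2-TZVP//B3LYP-D3(BJ)/def2-SVP in the gas phase.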